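What happens when this fluorinated diene meets the pyridyl aldehyde, and what barrier does each of its four routes have?

Start with what the drawing shows. The diene `F[C:9]([CH:7]=[CH2:3])=[CH2:5]` carries its fluorine on C9, an inner carbon, and C7 beside it bears a hydrogen. Its two ends, C3 and C5, are methylene ends, and C5 is the one attached to the fluorinated carbon. The aldehyde `c1cc(C[CH:1]=[O:2])ccn1` has its carbonyl carbon C1 joined to O2, to a hydrogen and to a methylene group that links it to the pyridine ring. The reaction as drawn for the para paths is `F[C:9]([CH:7]=[CH2:3])=[CH2:5].c1cc(C[CH:1]=[O:2])ccn1>>F[C:9]1=[CH:7][CH2:3][C@@H:1](Cc2ccncc2)[O:2][CH2:5]1`. Two bonds form. The product ring has six atoms. C7-C9 rises to a double bond. C3-C7 drops to a single bond, C9-C5 drops to a single bond, and C1-O2 drops to a single bond.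

The fork lies in which end meets which atom. On the para paths C3-C1 and C5-O2 form; on the meta paths C5-C1 and C3-O2 form. Each of the two comes as an exo and as an endo path, four in all. The para paths end in `FC1=CC[C@@H](Cc2ccncc2)OC1`, the exo meta path in `FC1=CCO[C@@H](Cc2ccncc2)C1` and the endo meta path in `FC1=CCO[C@H](Cc2ccncc2)C1`. The two meta products are mirror images, but the hand drawn is arbitrary: each path gives both enantiomers.

From the structures alone, one would expect C1 to bond to a diene end well ahead of O2. Positive charge should then build up in the diene part. The forecaster reasoned that a bond from C5 to C1 would put charge on C9 next to the fluorine lone pairs. It reasoned that a bond from C3 to C1 would put the charge on C7 and C5, with the fluorinated carbon at a node. The fluorine should also make C5 the better nucleophile toward C1. The meta paths should then have clearly lower barriers than the para paths. The forecaster judged that the pyridylmethyl group would be a burden in the endo arrangement. Exo should lie somewhat below endo in each pair, by a gap smaller than the one between meta and para.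

One convention first: unless the sentence names something else, read every energy as electronic energy at ωB97M-V/def2-TZVP on geometries from B3LYP-D3(BJ)/def2-SVP in the gas phase and every barrier as measured from the separated molecules. The blind forecast that the barriers would rise in the order the exo meta path, the endo meta path, the exo para path and the endo para path holds as far as the calculation tells them apart: in rising order of the barrier in electronic energy above the separated molecules at ωB97M-V/def2-TZVP//B3LYP-D3(BJ)/def2-SVP in the gas phase: the endo meta path, 22.0 kcal/mol, and the exo meta path, 22.8 kcal/mol, about the same; the endo para path, 27.3 kcal/mol, and the exo para path, 27.8 kcal/mol, about the same.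

Now to the geometry behind those barriers. By bond order is meant the Wiberg bond order in the IAO basis, at B3LYP-D3(BJ)/def2-SVP. Every path runs through a transition state in which the reacting atoms form a ring of six atoms.

On the exo para path the optimised structure has 2.03 Å for C3-C1 and 2.05 Å for C5-O2 at the transition state of the exo para path. C3-C1 has made 49% of its change in bond order, and C5-O2 has made 37% of its change in bond order.

The exo meta path pairs the atoms the other way, with 2.02 Å for C5-C1 and 2.07 Å for C3-O2 at the transition state of the exo meta path. C5-C1 has made 50% of its change in bond order, and C3-O2 has made 34% of its change in bond order. At the transition state of the exo meta path, C5-C1 is further along than C3-O2.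

The endo meta saddle point has 2.05 Å for C5-C1 and 2.02 Å for C3-O2 at the transition state of the endo meta path. C5-C1 has made 48% of its change in bond order, and C3-O2 has made 36% of its change in bond order.

The endo para saddle point has 2.00 Å for C3-C1 and 2.04 Å for C5-O2 at the transition state of the endo para path. C3-C1 has made 50% of its change in bond order, and C5-O2 has made 37% of its change in bond order. The transition state is central in all four paths.

Set the two meta paths side by side: the barrier in electronic energy above the separated molecules at ωB97M-V/def2-TZVP//B3LYP-D3(BJ)/def2-SVP in the gas phase of the endo meta path and that of the exo meta path lie 0.8 kcal/mol apart, which counts as about the same. The endo meta path and the exo meta path lie too close to name a winner. Within the endo paths, the barrier in electronic energy above the separated molecules at ωB97M-V/def2-TZVP//B3LYP-D3(BJ)/def2-SVP in the gas phase of the endo meta path lies 5.3 kcal/mol below that of the endo para path. Across the exo para path and the endo meta path, the barrier in electronic energy above the separated molecules at ωB97M-V/def2-TZVP//B3LYP-D3(BJ)/def2-SVP in the gas phase of the exo para path lies 5.8 kcal/mol above that of the endo meta path.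

On the product side, in rising order of the reaction energy in electronic energy between the separate, relaxed molecules of the two sides at ωB97M-V/def2-TZVP//B3LYP-D3(BJ)/def2-SVP in the gas phase: the endo meta path, -29.0 kcal/mol, and the exo meta path, -29.0 kcal/mol, about the same; the endo para path, -27.5 kcal/mol, and the exo para path, -27.5 kcal/mol, about the same. Does the reaction energy go along with the barrier here? Among the four paths, in every pair that differs in both, the lower barrier in electronic energy above the separated molecules at ωB97M-V/def2-TZVP//B3LYP-D3(BJ)/def2-SVP in the gas phase goes with the lower reaction energy between the separate, relaxed molecules of the two sides.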